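The bonds to be made and broken are read from `[CH:5]#[N+:2][CH2-:4].C[C:7]#[C:1]c1cccc(F)c1>>C[C:7]1=[C:1](c2cccc(F)c2)[CH2:4][N:2]=[CH:5]1`: C5-C7 and C4-C1 form, and no bond breaks. The step drawn here, read from left to right, is a 1,3-dipolar cycloaddition of a nitrile ylide to an alkyne. The nitrile ylide `[CH:5]#[N+:2][CH2-:4]` is a chain of three heavy atoms, C5, N2 and C4. C5 carries one hydrogen and is joined to N2 by a triple bond. N2 carries no hydrogen and bears the formal positive charge. C4 is a methylene end, with two hydrogens and the formal negative charge, and is joined to N2 by a single bond. Hydrogen is the one substituent at either end of the ylide. The alkyne `C[C:7]#[C:1]c1cccc(F)c1` has a different group at each end of its triple bond, C7-C1. C7 bears a methyl group. C1 bears a phenyl ring, and that ring carries a fluorine atom at the meta position relative to C1. No heteroatom stands directly on C7 or C1. The new bonds pair the atoms of the two partners in one particular way. C5, the carbon with one hydrogen, is joined to C7, the carbon with the methyl group. C4, the methylene carbon, is joined to C1, the carbon with the fluorophenyl group. The product `C[C:7]1=[C:1](c2cccc(F)c2)[CH2:4][N:2]=[CH:5]1` contains every atom of both partners, with nothing split off. Its ring has five atoms, four carbons and one nitrogen. Going round that ring, C7 is doubly bonded to C1, C1 singly to C4, C4 singly to N2, N2 doubly to C5, and C5 singly to C7. C7-C1 is thus drawn as a triple bond in the alkyne and as a double bond in the product. C4 stands in the product as a methylene group between N2 and C1, and C5 still carries its one hydrogen. The methyl and fluorophenyl groups stand on the neighbouring ring carbons C7 and C1. The drawn product carries no formal charges. Counted from the complex of the two partners, the energies are electronic, at B3LYP-D3(BJ)/def2-SVP in the gas phase; how far a bond has come is measured by the share made of its change in Wiberg bond order from end to end of the path. The barrier comes to 12.7 kcal/mol, the reaction energy to -84.8 kcal/mol. The saddle point has C5-C7 at 2.34 Å (bond order 0.25) and C4-C1 at 2.53 Å (bond order 0.18). 20%: so far, on the mean, the two forming bonds have come at the saddle point; over 94 steps of the class, computed alike, the median is 18%, and the middle eight tenths run from 15% to 20%: this step lies at the upper edge of that span, within a point of its end. Halved at the median of their reaction energies, -88.7 kcal/mol, these steps show a median of 17% at the saddle points of the more downhill half and of 19% in the other half: in this class the bonds have come less far at the saddle points of the more downhill steps; this step is of the less downhill half. Three classes, computed alike and ordered by their median reaction energies, each with that median and, behind it, the median of how far the bonds have come at its saddle points: this step's own class, 94 steps: -88.7 kcal/mol, 18%; 56 steps of the kind a 1,3-dipolar cycloaddition of a nitrile oxide to a carbonyl group: -28.4 kcal/mol, 30%; 89 steps of the kind a four-centre beta-elimination of a 2-substituted ethylsilane: -6.9 kcal/mol, 54%. Eight of ten or more of the steps of this step's class keep within 3 points of its median; allow for as much on a next step of the class; less far the more downhill that next step is.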